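The forecaster thought at once of a very plain dipole, with only a methyl group and hydrogens on it. I write the step down before I go on: `C[N+:1](=[CH2:7])[CH2-:8].c1ccc([C:6]#[CH:3])nc1>>C[N:1]1[CH2:7][CH:3]=[C:6](c2ccccn2)[CH2:8]1`. The step drawn here, read from left to right, is a 1,3-dipolar cycloaddition of an azomethine ylide to an alkyne. Partner A is `[CH2:7]=[N+:1]([CH2-:8])C`, which bears N1, C7 and C8, and partner B is `[CH:3]#[C:6]c1ccccn1`, which bears C3 and C6.

I read the drawing and commit to it. N1 carries the methyl group and stands between C7 and C8. C6 carries the pyridyl ring. C3 carries a hydrogen. Two bonds must form: C7-C3 and C8-C6. The product ring holds five atoms: N1, C7, C3, C6 and C8. C3-C6 is drawn as a triple bond on the left and as a double bond on the right. C7-N1 drops to a single bond. No drawn bond breaks outright.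

Now the reasoning from structures alone. The forecaster reasoned that the ylide was unstabilized and strongly nucleophilic. It reasoned that a high-lying occupied orbital would go with that. The forecaster judged the two ylide termini to be electronically equivalent. It concluded that any imbalance between the new bonds would have to come from the alkyne. The forecaster reasoned that C3 should carry the larger coefficient of the empty orbital because the pyridyl ring on C6 would draw that orbital toward itself. Attack at C3 should then develop earlier. The forecaster concluded that C7-C3 would be clearly shorter than C8-C6 at the transition state. It pictured both forming bonds as still long there. The forecaster reasoned that a very reactive ylide and a strongly exothermic step should put the transition state early on the path. For the height, it reasoned that the complex had already paid part of the entropic penalty. It guessed a single figure for the free-energy barrier from there.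

That is the whole forecast. I leave it and open the calculation.

I begin with the geometry of the saddle point, one bond at a time. The optimised structure has a C7-C3 distance of 2.43 Å at the transition state. The forecast of 2.22 Å for C7-C3 turned out 0.21 Å too short. The other forming bond stands at a C8-C6 distance of 2.69 Å. For this distance, the forecast of 2.42 Å for C8-C6 turned out 0.27 Å too short. C7-C3 at the transition state, 2.43 Å, is shorter than C8-C6, 2.69 Å. For comparison, the finished ring has a C7-C3 distance of 1.50 Å at the product end of the path and a C8-C6 distance of 1.51 Å.

What motion belongs to this geometry? The saddle point has a single imaginary frequency of 228i cm-1. Of the stretching of the two forming bonds in the imaginary mode, C7-C3 makes up 77%. I ask next how many stages there are. The path has a single stage.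

Energies come next. Unless something else is named, barriers are counted from the complex of the two partners and given in free energy (low modes after Grimme, 1 atm), in the gas phase, at M06-2X/def2-TZVP//B3LYP-D3(BJ)/def2-SVP.

I start with the frontier orbitals, one partner at a time. Partner A has the HOMO of partner A at -4.2 eV at B3LYP-D3(BJ)/def2-SVP and the LUMO of partner A at 0.0 eV at B3LYP-D3(BJ)/def2-SVP. Partner B has the HOMO of partner B at -6.9 eV at B3LYP-D3(BJ)/def2-SVP and the LUMO of partner B at -1.5 eV at B3LYP-D3(BJ)/def2-SVP. The gap from the HOMO of partner B to the LUMO of partner A at B3LYP-D3(BJ)/def2-SVP, 6.9 eV, is larger than the gap from the HOMO of partner A to the LUMO of partner B at B3LYP-D3(BJ)/def2-SVP, 2.8 eV.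

Does charge move between the two partners? I fix my terms for that: charges are IAO charges and bond orders are Wiberg bond orders in the IAO basis, at B3LYP-D3(BJ)/def2-SVP. Partner A has given up 0.20 e of charge at the transition state, and partner B has taken up 0.20 e of charge at the transition state. I check one ylide carbon at both points and write down a charge of -0.37 e on C7 at the reactant end of the path and a charge of -0.30 e on C7 at the transition state. I do the same for its twin and write down a charge of -0.36 e on C8 at the reactant end of the path and a charge of -0.29 e on C8 at the transition state.

What does it cost to bring the partners to their saddle-point shapes? The electronic distortion energy of partner A at B3LYP-D3(BJ)/def2-SVP in the gas phase, 3.5 kcal/mol, and that of partner B, 4.0 kcal/mol, are about the same. Against that cost stands an electronic interaction energy of -14.2 kcal/mol between the two distorted partners at the transition state at B3LYP-D3(BJ)/def2-SVP in the gas phase.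

I step back to the whole reaction. The two ends of the path are set apart by a reaction energy of -74.3 kcal/mol in free energy (low modes after Grimme, 1 atm) between the minima at the two ends of the path at M06-2X/def2-TZVP//B3LYP-D3(BJ)/def2-SVP in the gas phase.

Now the height of the pass. The climb comes out as a 4.5 kcal/mol barrier in free energy (low modes after Grimme, 1 atm) above the complex of the two partners at M06-2X/def2-TZVP//B3LYP-D3(BJ)/def2-SVP in the gas phase. The blind forecast of 11.0 kcal/mol for the barrier in free energy (low modes after Grimme, 1 atm) above the complex of the two partners at M06-2X/def2-TZVP//B3LYP-D3(BJ)/def2-SVP in the gas phase turned out 6.5 kcal/mol too high.

One question remains. How far have the bonds come at the saddle point? I take the forming bonds and find C7-C3 with a bond order of 0.23 at the transition state and C8-C6 with a bond order of 0.13. The bonds of the two partners stand beside them, with C7-N1 with a bond order of 1.33, C3-C6 with a bond order of 2.61 and N1-C8 with a bond order of 1.41. Along the path C7-C3 changes before C8-C6. C7-C3 has made 18% of its change in bond order at the transition state, and C8-C6 has made 10% of its change in bond order. On average the two forming bonds stand at 14% of their change in bond order. The blind forecast that the transition state would be early holds: the transition state is early.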